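The drawing to work from is `C[C@@H:4]1[CH:9]=[C:3](OC(F)(F)F)[CH2:1][S:7]1(=O)=O>>C/[CH:4]=[CH:9]\[C:3](OC(F)(F)F)=[CH2:1].O=[S:7]=O`. On the left stands a five-membered ring. S7 carries its two oxygens and sits between C1 and C4. C4 carries a methyl group, C1 is a plain methylene, and C3 carries the trifluoromethoxy group and is doubly bonded to C9, the ring's other carbon. Reading across to the right, C4-S7 breaks and C1-S7 breaks, and sulfur dioxide leaves the ring. C4-C9 rises to a double bond, C3-C1 rises to a double bond, and C9-C3 drops to a single bond.

As drawn, from left to right, this step is a cheletropic loss of sulfur dioxide from a 3-sulfolene to a diene.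

Before I plan around this step, I want two things from the calculation. How high is the saddle point, and how far does that number differ from one level to another? The saddle point and the minima on both sides were optimised at B3LYP-D3(BJ)/def2-SVP, and every other level here is a single point on those geometries. For what comes next, the level is B3LYP-D3(BJ)/def2-SVP in the gas phase and the energies are given in electronic energy, unless something else is named; a barrier is counted from the reactant at its lowest located minimum. The calculation finds a 22.4 kcal/mol barrier in electronic energy above the reactant at its lowest located minimum at B3LYP-D3(BJ)/def2-SVP in the gas phase. For the whole step there is a reaction energy of 7.4 kcal/mol in electronic energy between the separate, relaxed molecules of the two sides at B3LYP-D3(BJ)/def2-SVP in the gas phase.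

Now the other levels, one at a time. The first keeps the basis set of the geometry's own level. On those geometries the step carries a 30.3 kcal/mol barrier in electronic energy above the reactant at its lowest located minimum at PBE0-D3(BJ)/def2-SVP//B3LYP-D3(BJ)/def2-SVP in the gas phase. Beside it stands a reaction energy of 18.7 kcal/mol in electronic energy between the separate, relaxed molecules of the two sides at PBE0-D3(BJ)/def2-SVP//B3LYP-D3(BJ)/def2-SVP in the gas phase. In electronic energy in the gas phase, the change from B3LYP-D3(BJ)/def2-SVP to PBE0-D3(BJ)/def2-SVP//B3LYP-D3(BJ)/def2-SVP raises the barrier, counted from the reactant at its lowest located minimum, by 7.9 kcal/mol.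

Next comes a level with a new basis set. Here the step carries a 32.0 kcal/mol barrier in electronic energy above the reactant at its lowest located minimum at M06-2X/6-311+G(d,p)//B3LYP-D3(BJ)/def2-SVP in the gas phase. For the two sides there is a reaction energy of 13.7 kcal/mol in electronic energy between the separate, relaxed molecules of the two sides at M06-2X/6-311+G(d,p)//B3LYP-D3(BJ)/def2-SVP in the gas phase. In electronic energy in the gas phase, the change from B3LYP-D3(BJ)/def2-SVP to M06-2X/6-311+G(d,p)//B3LYP-D3(BJ)/def2-SVP raises the barrier, counted from the reactant at its lowest located minimum, by 9.5 kcal/mol.

The basis set stays for the level after that. On the same geometries the step has a 32.8 kcal/mol barrier in electronic energy above the reactant at its lowest located minimum at ωB97X-D/6-311+G(d,p)//B3LYP-D3(BJ)/def2-SVP in the gas phase. With it comes a reaction energy of 12.2 kcal/mol in electronic energy between the separate, relaxed molecules of the two sides at ωB97X-D/6-311+G(d,p)//B3LYP-D3(BJ)/def2-SVP in the gas phase. In electronic energy in the gas phase, the change from B3LYP-D3(BJ)/def2-SVP to ωB97X-D/6-311+G(d,p)//B3LYP-D3(BJ)/def2-SVP raises the barrier, counted from the reactant at its lowest located minimum, by 10.3 kcal/mol.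

Then only the basis set changes. The step now has a 37.4 kcal/mol barrier in electronic energy above the reactant at its lowest located minimum at ωB97X-D/def2-TZVP//B3LYP-D3(BJ)/def2-SVP in the gas phase. Alongside stands a reaction energy of 17.1 kcal/mol in electronic energy between the separate, relaxed molecules of the two sides at ωB97X-D/def2-TZVP//B3LYP-D3(BJ)/def2-SVP in the gas phase. In electronic energy in the gas phase, the change from B3LYP-D3(BJ)/def2-SVP to ωB97X-D/def2-TZVP//B3LYP-D3(BJ)/def2-SVP raises the barrier, counted from the reactant at its lowest located minimum, by 14.9 kcal/mol.

The final level keeps that basis set. On those geometries the step has a 37.5 kcal/mol barrier in electronic energy above the reactant at its lowest located minimum at ωB97M-V/def2-TZVP//B3LYP-D3(BJ)/def2-SVP in the gas phase. For the whole step there is also a reaction energy of 17.6 kcal/mol in electronic energy between the separate, relaxed molecules of the two sides at ωB97M-V/def2-TZVP//B3LYP-D3(BJ)/def2-SVP in the gas phase. In electronic energy in the gas phase, the change from B3LYP-D3(BJ)/def2-SVP to ωB97M-V/def2-TZVP//B3LYP-D3(BJ)/def2-SVP raises the barrier, counted from the reactant at its lowest located minimum, by 15.1 kcal/mol.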